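`C[c:9]1[n:8][n:7][cH:1][n:2][n:5]1.CC/[CH:4]=[CH:11]/[N+](=O)[O-]>>CC[C@@H:4]1[C@H:1]2[N:7]=[N:8][C@:9](C)([N:5]=[N:2]2)[C@H:11]1[N+](=O)[O-]`

`C[c:9]1[n:8][n:7][cH:1][n:2][n:5]1.O=[N+]([O-])/[CH:11]=[CH:4]/C1CC1>>C[C@@:9]12[N:8]=[N:7][C@@H:1]([N:2]=[N:5]1)[C@H:4](C1CC1)[C@H:11]2[N+](=O)[O-]`

Taken from left to right as drawn, each of the two reactions is a Diels-Alder reaction of an azine with an alkene or allene.

Both reactions start from the same ring: six atoms running C9, N8, N7, C1, N2, N5, with a methyl group on C9 and a hydrogen on C1. Its partner in both is an alkene, C4 double-bonded to C11, with a nitro group on C11. Each left-hand side is therefore two molecules, and each right-hand side is one: a bicycle with C1 and C9 as bridgeheads, linked by three bridges of two atoms each, N7 and N8, N2 and N5, C4 and C11.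

The changes are the same in both members. Two bonds form, C9-C11 and C1-C4, and these are the bonds that join the two molecules. No pair of atoms bonded on the left-hand side comes apart. C11-C4 drops to a single bond. In the old ring, C9-N5, N2-C1, C9-N8 and N7-C1 drop to single bonds, while N5-N2 and N8-N7 rise to double bonds.

The one group that changes is the group on C4: an ethyl group in the ethyl member, a cyclopropyl group in the cyclopropyl member. On the left-hand side it sits directly on an alkene carbon. On the right-hand side it sits directly on the same atom, now a bridge carbon bonded to C1 and C11, so in both drawings it stands on an atom whose bonds change.

For both members the reaction energy is taken between the separate, relaxed molecules of the two sides, right-hand side less left-hand side; what is compared throughout is the reaction energy at B3LYP-D3(BJ)/def2-SVP in the gas phase; reactants and products keep the structures optimised at B3LYP-D3(BJ)/def2-SVP, where their harmonic frequencies are computed as well; a difference of 1.0 kcal/mol or less is too close to call; above that, the lower reaction energy is the more negative or less positive one; the zero-point-corrected energy of a molecule is its electronic energy together with what its harmonic vibrations hold at absolute zero. In electronic energy the ethyl member shows a reaction energy of -18.8 kcal/mol, the cyclopropyl member one of -17.1 kcal/mol; the two differ by 1.7 kcal/mol, with the ethyl member the lower. The reaction energies in the zero-point-corrected energy are -14.7 kcal/mol (the ethyl member) and -13.0 kcal/mol (the cyclopropyl member); the difference comes to 1.7 kcal/mol, and the lower value belongs to the ethyl member. Run the cyclopropyl member's reaction forwards and the ethyl member's backwards, on paper: the energy of that exchange is the cyclopropyl member's reaction energy less the ethyl member's. Between electronic energy and the zero-point-corrected energy the shifts in reaction energy are +4.1 kcal/mol for the ethyl member, +4.1 kcal/mol for the cyclopropyl member: the difference stays at +1.7 kcal/mol, the same to the tenth. For 319 counted pairs from 277 reactions of the class, 0.3 kcal/mol is the median size of a difference's change, 4.3 kcal/mol that of a reaction energy's shift; in eight pairs out of ten the change is 0.6 kcal/mol or less; a lower member is named in electronic energy in 233 pairs; in the zero-point-corrected energy that member stays lower in 214, gives way in none, and the call is too close in 19; this pair was itself counted for the class. For one more pair from the class, no correction is applied: the difference in electronic energy is taken over in the zero-point-corrected energy, and eight times out of ten that misses by 0.6 kcal/mol or less; of the 233 ranked pairs the ranking survives in 214; one reaction energy alone shifts by 4.3 kcal/mol in the median, at least double the 0.3 kcal/mol of a difference; the accuracy of the harmonic treatment is not what these counts test. In this pair the difference is the same to the tenth at both settings, within the rule's 0.6 kcal/mol; in electronic energy as in the zero-point-corrected energy, the lower reaction energy belongs to the ethyl member.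

How often such an estimate holds was counted on some computed cases of the class; for further cases it may hold less often.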